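The question: for `C[S:2]CC1CC1.COC(=O)[CH2:9][Br:8]>>COC(=O)[CH2:9][S@@+:2](C)CC1CC1.[Br-:8]`, how high is the barrier, how long are S2-C9 and C9-Br8 at the transition state, and where on the path does the saddle point stand?

At sight of the two structures the forecaster thought the electrophile well set up for attack by sulfur. As drawn, from left to right, this step is a bimolecular alkylation of a sulfide by an alkyl halide to a sulfonium salt. Partner A is `C[S:2]CC1CC1`, which bears S2, and partner B is `COC(=O)[CH2:9][Br:8]`, which bears Br8 and C9.

The drawn structures give the following facts. S2 bears a methyl group and a methylene group that leads to a three-membered ring. C9 is a methylene carbon joined to Br8 and to the carbonyl carbon of the ester group. Two bonds change: S2-C9 forms and C9-Br8 breaks. On the right-hand side S2 carries three carbon groups and a formal positive charge, and Br8 stands alone as bromide with a formal negative charge.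

The forecaster reasoned that the ester group would ease the transition state through conjugation of the orbital developing at C9 with the carbonyl. Bromide was thought to be a good leaving group. The forecaster argued that soft, polarizable sulfur would suit a soft carbon electrophile. A barrier below that of a plain alkyl bromide was expected on these points. The forecaster reasoned that C9-Br8 would stretch at the transition state from its length in the reactant. S2-C9 should still be long at that point, since soft sulfur would attack from a distance and the carbon would sit near planarity. The forecaster argued that charge separation in a polar medium and a stabilised carbon would push the transition state toward the product side. It reasoned that the expected barrier would keep the transition state from being strongly late, and it concluded that the transition state would be central.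

Now to the calculation. It locates a saddle point with a single imaginary frequency of 394i cm-1, and along the path the bonds change in one stage.

How long are the two bonds at that point? For C9-Br8 the path runs from a C9-Br8 distance of 1.98 Å at the reactant end of the path to a C9-Br8 distance of 2.48 Å at the transition state. The forecast of 2.35 Å for C9-Br8 is 0.13 Å shorter than the calculated value and counts as a hit. For S2-C9 the path arrives at an S2-C9 distance of 1.83 Å at the product end of the path, and the saddle point has an S2-C9 distance of 2.45 Å at the transition state. The forecast of 2.45 Å for S2-C9 is exactly the calculated value and counts as a hit.

The motion across the saddle point involves both bonds: of the stretching of the two forming and breaking bonds in the imaginary mode, S2-C9 makes up 52%, and of the stretching of the two forming and breaking bonds in the imaginary mode, C9-Br8 makes up 48%.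

How far have the bonds come? Charges are IAO charges and bond orders are Wiberg bond orders in the IAO basis, at B3LYP-D3(BJ)/ma-def2-SVP (with p functions on hydrogen). The saddle point carries a bond order of 0.39 for S2-C9 at the transition state and a bond order of 0.45 for C9-Br8. Measured against the two ends, S2-C9 has covered 40% of the way to its product bond order, and C9-Br8 has covered 53% of the way to its product bond order. On average the two forming and breaking bonds stand at 47% of their change in bond order. On the position of the saddle point, the blind forecast that the transition state would be central holds: the saddle point is central.

Where has the charge gone? Partner A has given up 0.41 e of charge at the transition state, and partner B has taken up 0.41 e of charge at the transition state. At S2 the charge runs from 0.04 e on S2 at the reactant end of the path to 0.31 e on S2 at the transition state. At C9 it runs from -0.30 e on C9 at the reactant end of the path to -0.22 e on C9 at the transition state. At Br8 it runs from -0.08 e on Br8 at the reactant end of the path to -0.55 e on Br8 at the transition state.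

Energies enter at this point, and what follows is electronic energy at B3LYP-D3(BJ)/def2-TZVP on geometries from B3LYP-D3(BJ)/ma-def2-SVP (with p functions on hydrogen) in a conductor-like polarizable continuum model of acetonitrile wherever nothing else is named, with each barrier counted from the complex of the two partners; the geometries were optimised in that medium too.

What does reaching the saddle point cost each partner? The electronic distortion energy of partner B at B3LYP-D3(BJ)/ma-def2-SVP (with p functions on hydrogen) in a conductor-like polarizable continuum model of acetonitrile, 22.9 kcal/mol, is larger than that of partner A, 0.6 kcal/mol. Against that cost stands an electronic interaction energy of -17.0 kcal/mol between the two distorted partners at the transition state at B3LYP-D3(BJ)/ma-def2-SVP (with p functions on hydrogen) in a conductor-like polarizable continuum model of acetonitrile.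

The step between its two minima comes out with a -8.4 kcal/mol reaction energy in electronic energy between the minima at the two ends of the path at B3LYP-D3(BJ)/def2-TZVP//B3LYP-D3(BJ)/ma-def2-SVP (with p functions on hydrogen) in a conductor-like polarizable continuum model of acetonitrile.

How high, then, is the barrier? Keeping the structures of the saddle point and of the minima on both sides as B3LYP-D3(BJ)/ma-def2-SVP (with p functions on hydrogen) gave them, the barrier in electronic energy above the complex of the two partners in a conductor-like polarizable continuum model of acetonitrile is 11.6 kcal/mol at B3LYP-D3(BJ)/ma-def2-SVP (with p functions on hydrogen), 13.6 kcal/mol at PBE0-D3(BJ)/def2-TZVP, 18.4 kcal/mol at ωB97M-V/def2-TZVP, 18.8 kcal/mol at ωB97X-D/def2-TZVP and 11.1 kcal/mol at B3LYP-D3(BJ)/def2-TZVP. The blind forecast of 14.0 kcal/mol for the barrier in electronic energy above the complex of the two partners at B3LYP-D3(BJ)/def2-TZVP//B3LYP-D3(BJ)/ma-def2-SVP (with p functions on hydrogen) in a conductor-like polarizable continuum model of acetonitrile lies 2.9 kcal/mol over the calculated value.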